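In `C[Si:9](C)(C)[N:5]1C[C@@H](C(F)(F)F)[C:4]1=[O:3]>>C[Si:9](C)(C)[O:3][C:4]1=[N:5]C[C@H]1C(F)(F)F`, Si9-O3 forms and Si9-N5 breaks. Both changes fall on one atom, Si9, which carries three methyl groups on either side of the arrow. As drawn, from left to right, this step is a 1,3-shift of a silyl group from nitrogen to oxygen. In the reactant, O3 stands two bonds from N5, through C4. The drawn structures show two further changes: N5-C4 rises to a double bond, and C4-O3 drops to a single bond. The ring of the reactant has four atoms: N5, a methylene carbon, the carbon bearing the trifluoromethyl group, and C4. The product keeps a ring of these same four atoms, and O3 now stands outside it with the silyl group attached.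

The saddle point and the minima on both sides were optimised at B3LYP-D3(BJ)/def2-SVP in the gas phase. Every other level here is a single point on those optimised structures. How high does the saddle point stand above the reactant? How far does that barrier differ from one level to another, and what does the reaction energy come to at each? As a convention, unless something else is named, an energy here is an electronic energy at B3LYP-D3(BJ)/def2-SVP in the gas phase, and a barrier is counted from the reactant at its lowest located minimum.

The saddle point as optimised carries a barrier of 39.5 kcal/mol in electronic energy above the reactant at its lowest located minimum at B3LYP-D3(BJ)/def2-SVP in the gas phase. The other levels can be taken one functional after another and one basis set after another. What does the opening single point say? The calculation returns a barrier of 38.9 kcal/mol in electronic energy above the reactant at its lowest located minimum at B3LYP/def2-SVP//B3LYP-D3(BJ)/def2-SVP in the gas phase. Which barrier belongs to the next basis set? With that change the step shows a barrier of 37.3 kcal/mol in electronic energy above the reactant at its lowest located minimum at B3LYP/6-31G(d)//B3LYP-D3(BJ)/def2-SVP in the gas phase. And what of another functional with another basis set? That level yields a barrier of 37.4 kcal/mol in electronic energy above the reactant at its lowest located minimum at PBE0-D3(BJ)/def2-TZVP//B3LYP-D3(BJ)/def2-SVP in the gas phase.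

Now the reaction energies, between `C[Si](C)(C)N1C[C@@H](C(F)(F)F)C1=O` and `C[Si](C)(C)OC1=NC[C@H]1C(F)(F)F`. The optimised minima give a reaction energy of 11.8 kcal/mol in electronic energy between the separate, relaxed molecules of the two sides at B3LYP-D3(BJ)/def2-SVP in the gas phase. The opening single point stands at a reaction energy of 10.3 kcal/mol in electronic energy between the separate, relaxed molecules of the two sides at B3LYP/def2-SVP//B3LYP-D3(BJ)/def2-SVP in the gas phase. The next basis set brings a reaction energy of 8.5 kcal/mol in electronic energy between the separate, relaxed molecules of the two sides at B3LYP/6-31G(d)//B3LYP-D3(BJ)/def2-SVP in the gas phase. The remaining level comes to a reaction energy of 9.8 kcal/mol in electronic energy between the separate, relaxed molecules of the two sides at PBE0-D3(BJ)/def2-TZVP//B3LYP-D3(BJ)/def2-SVP in the gas phase.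

There remains the distance of each level from the geometry's own level, for the barrier of this one saddle point. The levels keep the order used above, and each barrier now has its counterpart. Beginning with the opening single point, in electronic energy in the gas phase, the change from B3LYP-D3(BJ)/def2-SVP to B3LYP/def2-SVP//B3LYP-D3(BJ)/def2-SVP moves the barrier, counted from the reactant at its lowest located minimum, by 0.7 kcal/mol, which counts as about the same. For the next basis set, in electronic energy in the gas phase, the change from B3LYP-D3(BJ)/def2-SVP to B3LYP/6-31G(d)//B3LYP-D3(BJ)/def2-SVP lowers the barrier, counted from the reactant at its lowest located minimum, by 2.2 kcal/mol (this shift includes the effect of dropping the dispersion correction). For the remaining level, in electronic energy in the gas phase, the change from B3LYP-D3(BJ)/def2-SVP to PBE0-D3(BJ)/def2-TZVP//B3LYP-D3(BJ)/def2-SVP lowers the barrier, counted from the reactant at its lowest located minimum, by 2.1 kcal/mol.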